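`CC1([C@@H]2CC[C@@](C)(O)[C@H](CC[C:3](=[CH2:9])C(CO)=O)[C@@]2(C)CC[C@@H]1Br)C.F[C:2](F)F`

At the top of the climb, how far apart are C2 and C9?

On the board we have `CC1([C@@H]2CC[C@@](C)(O)[C@H](CC[C:3](=[CH2:9])C(CO)=O)[C@@]2(C)CC[C@@H]1Br)C.F[C:2](F)F>>C(CO)([C:3]([CH2:9][C:2](F)(F)F)CC[C@H]1[C@@](CC[C@@H]2[C@@]1(CC[C@H](Br)C2(C)C)C)(O)C)=O`.

The step is an addition of a carbon radical at the methylene carbon of an alkene that bears a carbonyl group.

Let us read the left side carefully. C9 is the methylene carbon, doubly bonded to C3. C3 carries a carbonyl group, whose other neighbour is a hydroxymethyl group, and a two-carbon chain that joins the ring system. C2 carries three fluorines and the unpaired electron. The bromine and the ring hydroxyl group stand on the ring system, and neither sits on C2, C3 or C9.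

Now the right side. The new bond C9-C2 forms, nothing is drawn as breaking, and C9-C3 turns into a single bond. C3 bears the unpaired electron in the product.

So we have two questions about the saddle point. How long is the forming bond there, and how much has C9-C3 stretched? The transition state has C9-C2 of length 2.57 Å in the transition state and a C9-C3 distance of 1.34 Å at the saddle point. For comparison, the reactant side has C9-C3 of length 1.33 Å in the path's first minimum. The product side has C9-C2 of length 1.52 Å at the end of the path and a C9-C3 distance of 1.49 Å at the path's product end.

What does reaching that geometry cost? For the energies we adopt one convention: counting starts at the complex of both partners, with gas-phase electronic energy. Both energies and geometries were produced by a neural network potential named OrbMol v2. The addition has a 1.0 kcal/mol barrier. The start is one located arrangement of the partners, in one conformer, which need not be the lowest.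

And where does the step end? The calculation assigns it a -46.3 kcal/mol reaction energy, from start to end of the path. The potential stands in for ωB97M-V with def2-TZVPD.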